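The forecaster could see the drawn structures, the list of changing bonds, and the method and medium; it could see no energy, no length and no bond order from the calculation. The reactant is `C=[C:6]=[C:4]([CH:7]=C)[NH2:1]`. In it C4 carries the amino nitrogen N1 and the vinyl carbon C7, and C4 is drawn with a double bond to C6, the middle carbon of the cumulated unit. The product is `C=[C:6]([C-:4]=[NH2+:1])[CH:7]=C`. There C7 is attached to C6, while C4 keeps only C6 and N1 as neighbours and is drawn with a negative formal charge next to a positively charged N1. Between the two pictures C7-C6 forms and C4-C7 breaks, so the vinyl group changes its place from one carbon to the adjacent one. The three reacting atoms C4, C6 and C7 make a ring of three atoms at the transition state.

From these structures the forecaster reasoned that a closed-shell amine is turned into an aminocarbene, written in its ylide form. It reasoned that this is the opposite of the usual collapse of a carbene by a shift of a neighbouring group, and it expected the product to lie high above the reactant even with the help of the amino group. The forecaster argued that the back reaction would have a barrier of its own, because donation from N1 should fill the carbene orbital that would receive the migrating group. It thought that rehybridisation at the cumulated carbon would add to the cost. The forecaster assumed that a vinyl group should migrate better than an alkyl group, since its pi system could bridge C4 and C6, and that this would take something off the barrier. The forward barrier was expected to be the product's height plus the back barrier, with that allowance made. On geometry, the forecaster inferred that a transition state of such a costly step should look like the product. It expected C7-C6 to be largely made and close to a normal single bond, and it expected C4-C7 to be clearly stretched. The forecaster judged that a triangle with these two sides would close sensibly over the C4-C6 edge, and it concluded that the transition state would be late.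

The energies are electronic energies at B3LYP-D3/TZVP in the gas phase, each side as the set optimised it: the energies and the saddle point come from the RGD1 data set, which assigned the saddle point to this reaction with a trained classifier and reports no path followed from it at a DFT level. Ours are the bond orders (Wiberg, IAO basis) and the IAO charges, at B3LYP-D3(BJ)/def2-SVP on the set's geometries.

The geometry of the three-membered arrangement comes before the energies. The optimised saddle point has a C7-C6 distance of 1.69 Å at the transition state. For this forming bond, the forecast of 1.58 Å for C7-C6 is 0.11 Å shorter than the calculated value and counts as a hit. The other side of the triangle shows a C4-C7 distance of 1.67 Å. The forecast of 1.95 Å for C4-C7 is 0.28 Å longer than the calculated value. The bond orders describe the same picture as C7-C6 with a bond order of 0.61 and C4-C7 with a bond order of 0.66. The two bonds that only change their order appear as C4-N1 with a bond order of 1.25 and C4-C6 with a bond order of 1.46. Expressed as shares of the whole change, C7-C6 stands at 56% of its change in bond order, and C4-C7 stands at 34% of its change in bond order. Over both bonds, on average the two forming and breaking bonds stand at 45% of their change in bond order. As to the character of the saddle point: the blind forecast that the transition state would be late does not hold: the saddle point is central.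

The energies remain. The product side is described by a reaction energy of 18.2 kcal/mol. For the way back the calculation finds a reverse barrier of 35.8 kcal/mol above the product. In the forward direction the migration of the vinyl group has a barrier above the reactant that comes to 54.0 kcal/mol. Against this number, the blind forecast of 78.0 kcal/mol for the barrier lies 24.0 kcal/mol over the calculated value.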